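The bonds to make and break in `C[S@:8](=O)c1ccoc1.Clc1ccc([C:2](=[O:6])[O:7][OH:5])cc1>>C[S@:8](=O)(c1ccoc1)=[O:5].Clc1ccc([C:2]([OH:6])=[O:7])cc1` are four: S8-O5 and H5-O6 are new bonds, while O5-H5 and O5-O7 break. As drawn, from left to right, this step is an oxidation of a sulfoxide to a sulfone by a peracid.

Reading the two sides as a bench chemist, I see S8 start out carrying a methyl group, a furan ring and one oxygen, and end up carrying a second oxygen, O5. That atom comes from the peracid, where it holds H5 and is bonded to O7. H5 moves over to O6, the carbonyl oxygen of the peracid. The acid group is then redrawn: C2-O6 drops to a single bond and O7-C2 rises to a double bond. The furan ring and the chlorinated benzene ring take no part in the drawn changes.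

The saddle point and the minima on both sides were optimised at B3LYP-D3(BJ)/def2-SVP, and every other level here is a single point on those geometries. Five single points stand beside it: three basis sets with one functional, then two basis sets with another. How high is the barrier at each of them? Which way does each one shift it from the geometry's own level, and by how much? And what becomes of the energy of the whole reaction? The level is B3LYP-D3(BJ)/def2-SVP in the gas phase and the energies are given in electronic energy, unless something else is named; a barrier is counted from the separated molecules.

The shifts come ahead of the barriers themselves. For the first of the five single points, going from B3LYP-D3(BJ)/def2-SVP to M06-2X/6-31G(d)//B3LYP-D3(BJ)/def2-SVP, in electronic energy in the gas phase, raises the barrier, counted from the separated molecules, by 13.7 kcal/mol. For the second, which keeps the same functional with another basis set, going from B3LYP-D3(BJ)/def2-SVP to M06-2X/6-311+G(d,p)//B3LYP-D3(BJ)/def2-SVP, in electronic energy in the gas phase, raises the barrier, counted from the separated molecules, by 14.3 kcal/mol. The third keeps that functional once more, and there going from B3LYP-D3(BJ)/def2-SVP to M06-2X/def2-TZVP//B3LYP-D3(BJ)/def2-SVP, in electronic energy in the gas phase, raises the barrier, counted from the separated molecules, by 15.6 kcal/mol. Turning to the second functional, going from B3LYP-D3(BJ)/def2-SVP to ωB97X-D/6-311+G(d,p)//B3LYP-D3(BJ)/def2-SVP, in electronic energy in the gas phase, raises the barrier, counted from the separated molecules, by 10.4 kcal/mol. With its other basis set, going from B3LYP-D3(BJ)/def2-SVP to ωB97X-D/def2-TZVP//B3LYP-D3(BJ)/def2-SVP, in electronic energy in the gas phase, raises the barrier, counted from the separated molecules, by 11.8 kcal/mol.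

With the shifts in hand, the barriers can stand in the same order. The geometry's own level comes with a 3.7 kcal/mol barrier in electronic energy above the separated molecules at B3LYP-D3(BJ)/def2-SVP in the gas phase. The first single point comes out with a 17.4 kcal/mol barrier in electronic energy above the separated molecules at M06-2X/6-31G(d)//B3LYP-D3(BJ)/def2-SVP in the gas phase. The second has an 18.0 kcal/mol barrier in electronic energy above the separated molecules at M06-2X/6-311+G(d,p)//B3LYP-D3(BJ)/def2-SVP in the gas phase. The third has a 19.3 kcal/mol barrier in electronic energy above the separated molecules at M06-2X/def2-TZVP//B3LYP-D3(BJ)/def2-SVP in the gas phase. The fourth carries a 14.1 kcal/mol barrier in electronic energy above the separated molecules at ωB97X-D/6-311+G(d,p)//B3LYP-D3(BJ)/def2-SVP in the gas phase. The fifth carries a 15.5 kcal/mol barrier in electronic energy above the separated molecules at ωB97X-D/def2-TZVP//B3LYP-D3(BJ)/def2-SVP in the gas phase.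

That leaves the whole reaction, from the starting molecules to the products. The geometry's own level comes with a reaction energy of -54.5 kcal/mol in electronic energy between the separate, relaxed molecules of the two sides at B3LYP-D3(BJ)/def2-SVP in the gas phase. The first single point has a reaction energy of -58.9 kcal/mol in electronic energy between the separate, relaxed molecules of the two sides at M06-2X/6-31G(d)//B3LYP-D3(BJ)/def2-SVP in the gas phase. The second has a reaction energy of -57.5 kcal/mol in electronic energy between the separate, relaxed molecules of the two sides at M06-2X/6-311+G(d,p)//B3LYP-D3(BJ)/def2-SVP in the gas phase. The third has a reaction energy of -71.3 kcal/mol in electronic energy between the separate, relaxed molecules of the two sides at M06-2X/def2-TZVP//B3LYP-D3(BJ)/def2-SVP in the gas phase. The fourth carries a reaction energy of -59.2 kcal/mol in electronic energy between the separate, relaxed molecules of the two sides at ωB97X-D/6-311+G(d,p)//B3LYP-D3(BJ)/def2-SVP in the gas phase. The fifth carries a reaction energy of -73.6 kcal/mol in electronic energy between the separate, relaxed molecules of the two sides at ωB97X-D/def2-TZVP//B3LYP-D3(BJ)/def2-SVP in the gas phase.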